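On seeing the structures, the forecaster thought of a four-centre transfer of a group. The drawn reaction is `C/[CH:4]=[CH:5]/N.[H]/N=[C:7](/C)[NH2:2]>>[H]/N=[C:7](/C)[C@H:4](C)[CH:5](N)[NH2:2]`. Partner A is `[H]/N=[C:7](/C)[NH2:2]`, which bears N2 and C7, and partner B is `C/[CH:4]=[CH:5]/N`, which bears C4 and C5. Read off the drawings, C7-C4 forms, N2-C5 forms and C7-N2 breaks, so the amino group of partner A ends on the carbon next to the new carbon-carbon bond. The reacting atoms C7, N2, C5 and C4 close a ring of four atoms at the transition state.

The forecaster reasoned that a cyclic array of this size is electronically disfavoured, so that the barrier should be high. It reasoned that the polarities of the two molecules would help somewhat. The forecaster pictured C4 as the nucleophilic carbon of the alkene, and it thought of C7 as the electrophilic carbon that would receive it. Electron flow from C4 into C7 was expected to build positive character at C5, which should then attract the departing nitrogen N2. The forecaster argued that C7 would become tetrahedral, and that its link to the amino group should loosen through loss of conjugation. The amino group already standing on C5 was expected to stabilise the positive character there, and the forecaster thought that this would cheapen the transfer. Even so, the forecaster judged that cleaving the carbon-nitrogen link of partner A within such a ring should remain costly. For the geometry, it reasoned that the breaking C7-N2 contact should be stretched yet still close to a bond, while the forming N2-C5 contact should still be long. A saddle point balanced between the two carbon-nitrogen events would, in the forecaster's view, be central along the path.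

The calculation can now be followed item by item, beginning with the geometry of the four-membered array. The optimised saddle point shows N2-C5 at 2.07 Å at the transition state, against N2-C5 at 1.46 Å at the product end of the path. For this contact, the blind forecast of 2.10 Å for N2-C5 at the transition state is 0.03 Å longer than the calculated value and counts as a hit. The bond that is given up by partner A starts as C7-N2 at 1.40 Å at the reactant end of the path and is found as C7-N2 at 1.58 Å at the transition state. The forecast of 1.95 Å for C7-N2 is 0.37 Å longer than the calculated value. The third bond of the ring appears as C7-C4 at 1.65 Å.

How far has each bond come in electronic terms? Here by bond order is meant the Wiberg bond order in the IAO basis, by charge the IAO charge, at B3LYP-D3(BJ)/def2-SVP. In that measure C7-C4 stands at 80% of its change in bond order at the transition state, whereas N2-C5 stands at 39% of its change in bond order. For the bond being cleaved, C7-N2 stands at 31% of its change in bond order. The alkene bond of partner B is found as C5-C4 with a bond order of 1.07. Over the whole set, on average the three forming and breaking bonds stand at 50% of their change in bond order. On the position of the saddle point, the blind forecast that the transition state would be central holds: this is a central transition state.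

The cost of reaching this geometry remains. As to conventions, what follows is electronic energy at M06-2X/def2-TZVP on geometries from B3LYP-D3(BJ)/def2-SVP in the gas phase wherever nothing else is named, with each barrier counted from the complex of the two partners. Bending the two molecules takes 52.7 kcal/mol of electronic energy to distort partner A into its transition-state shape at B3LYP-D3(BJ)/def2-SVP in the gas phase. The other molecule requires 32.0 kcal/mol of electronic energy to distort partner B into its transition-state shape at B3LYP-D3(BJ)/def2-SVP in the gas phase. Against these stands an electronic interaction energy of -31.5 kcal/mol between the two distorted partners at the transition state at B3LYP-D3(BJ)/def2-SVP in the gas phase. From end to end the step has a -7.9 kcal/mol reaction energy in electronic energy between the minima at the two ends of the path at M06-2X/def2-TZVP//B3LYP-D3(BJ)/def2-SVP in the gas phase. The climb to the four-membered saddle point comes out as a barrier of 61.1 kcal/mol in electronic energy above the complex of the two partners at M06-2X/def2-TZVP//B3LYP-D3(BJ)/def2-SVP in the gas phase. With regard to this height, the blind forecast of 40.0 kcal/mol for the barrier in electronic energy above the complex of the two partners at M06-2X/def2-TZVP//B3LYP-D3(BJ)/def2-SVP in the gas phase lies 21.1 kcal/mol under the calculated value.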